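Look at the drawing before anything else: `COC[C:10](=[C:6]=[O:1])[C:3](C)=[O:8].C[C:4]#[CH:5]>>COC[c:10]1[c:6](=[O:1])[cH:5][c:4](C)[o:8][c:3]1C`. In the first molecule, C3 carries a methyl group and the oxygen O8. Its neighbour C10 carries a methoxymethyl group and is double-bonded to C6, which holds O1. Opposite it stands the alkyne `[CH:5]#[C:4]C`, where C5 carries a hydrogen and C4 a methyl group. Two bonds must form, O8-C4 and C6-C5, closing a ring.

What is changed? Only the group on C4. In the second case the alkyne is `CO[C:4]#[CH:5]`, with a methoxy group in place of the methyl group. Call the two cases the methyl member and the methoxy member. You can see that the change sits directly on a reacting atom, the carbon that takes up the bond to O8.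

What might you expect from that? The forecaster reasoned that a lone pair on the methoxy oxygen would push electron density toward C5. It reasoned that C5 would then attack C6 more easily. It thought that the same oxygen would stabilise the positive character building on C4. The forecaster judged that a methyl group would do this poorly. It expected the methoxy member to have the lower barrier, and it guessed a definite size for the gap.

Now the calculation. What follows is electronic energy at ωB97M-V/def2-TZVP on geometries from B3LYP-D3(BJ)/def2-SVP in the gas phase wherever nothing else is named, with each barrier counted from the separated molecules. On the direction of the effect, the blind forecast that the methoxy member would have the lower barrier holds: the barrier in electronic energy above the separated molecules at ωB97M-V/def2-TZVP//B3LYP-D3(BJ)/def2-SVP in the gas phase for the methyl member, 20.3 kcal/mol, is higher than that for the methoxy member, 10.7 kcal/mol. Between the two members, the barrier in electronic energy above the separated molecules at ωB97M-V/def2-TZVP//B3LYP-D3(BJ)/def2-SVP in the gas phase of the methoxy member lies 9.6 kcal/mol below that of the methyl member. The blind forecast of 6.0 kcal/mol for the gap by which the methoxy member would lie below the other, both barriers taken in electronic energy above the separated molecules at ωB97M-V/def2-TZVP//B3LYP-D3(BJ)/def2-SVP in the gas phase, came out 3.6 kcal/mol too small.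

Now you turn to each member's transition state. The group stands on C4. The bond to ask about next is O8-C4, which forms at that atom. O8-C4 at the transition state of the methoxy member, 2.62 Å, is longer than that bond at the transition state of the methyl member, 2.34 Å. How far has that bond come? By bond order is meant the Wiberg bond order in the IAO basis, at B3LYP-D3(BJ)/def2-SVP. Stay with the same bond: the share of its change in bond order that O8-C4 has made at the transition state of the methyl member, 11%, is larger than that at the transition state of the methoxy member, 3%.

Then comes the other new bond, C6-C5, at the second alkyne carbon. C6-C5 at the transition state of the methoxy member, 2.11 Å, is longer than that bond at the transition state of the methyl member, 1.99 Å. Its share reads like this: the share of its change in bond order that C6-C5 has made at the transition state of the methyl member, 35%, is larger than that at the transition state of the methoxy member, 27%.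

How do the two new bonds stand within each member? At the transition state of the methyl member, C6-C5 is further along than O8-C4. Likewise, C6-C5 is further along than O8-C4 at the transition state of the methoxy member. And where on the path do these saddle points sit? The transition state is early in both members.

Where does the step end? The reaction energy in electronic energy between the separate, relaxed molecules of the two sides at ωB97M-V/def2-TZVP//B3LYP-D3(BJ)/def2-SVP in the gas phase for the methoxy member, -72.5 kcal/mol, is lower than that for the methyl member, -59.2 kcal/mol.

Does the O8-C4 distance at the transition state go along with the barrier here?

In this pair the lower barrier in electronic energy above the separated molecules at ωB97M-V/def2-TZVP//B3LYP-D3(BJ)/def2-SVP in the gas phase goes with the longer O8-C4 distance at the transition state.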